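Let us start at the board with what the drawing gives us: `Br[C:6]#[N+:8][O-:1].CS[C:3]1=[CH:9]C(=O)C=CC1=O>>CS[C@:3]12C(=O)C=CC(=O)[C@H:9]1[O:1][N:8]=[C:6]2Br`. C6 carries a bromine and a triple bond to N8, and N8 carries O1, with a formal plus on the nitrogen and a formal minus on the oxygen. On the other side, C3 and C9 share the double bond of a six-membered ring that holds two carbonyl groups. C3 bears the methylthio group, C9 bears a hydrogen, and each of these two carbons stands next to a carbonyl carbon. As drawn, from left to right, this step is a 1,3-dipolar cycloaddition of a nitrile oxide to an alkene. Partner A is `[O-:1][N+:8]#[C:6]Br`, which bears O1, C6 and N8, and partner B is `CS[C:3]1=[CH:9]C(=O)C=CC1=O`, which bears C3 and C9.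

Reading across the arrow, two bonds form, C6-C3 and O1-C9. The bromine-bearing carbon meets the sulfur-bearing carbon, and the oxygen meets the carbon with the hydrogen. C3-C9 drops to a single bond, and C6 and N8 are drawn with a double bond in the product.

How long are the two new contacts at the saddle point? The optimised structure has lengths of 2.19 Å for C6-C3 and 2.21 Å for O1-C9 at the transition state, and there the reacting atoms form a ring of five atoms. For comparison, the path ends with C6-C3 at 1.52 Å at the product end of the path and O1-C9 at 1.45 Å.

We want a measure of the bonds as well, and here bond orders are Wiberg bond orders in the IAO basis and charges are IAO charges, at B3LYP-D3(BJ)/def2-SVP. Where do the two forming bonds stand at the saddle point, and where between the two ends of the path does that put it? The bond order of C6-C3 at the transition state, 0.30, and that of O1-C9, 0.26, are about the same. On average the two forming bonds stand at 29% of their change in bond order at the transition state, and the saddle point is early. What about the bonds that the partners bring with them? At this point we find C6-N8 with a bond order of 2.02 at the transition state, C3-C9 with a bond order of 1.44 and O1-N8 with a bond order of 1.39. Along the path the bonds change in one stage, with a synchronicity of 0.94 at the transition state.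

Does either partner hand electrons to the other on the way up? The saddle point carries a net charge of 0.01 e on partner A at the transition state and a net charge of -0.01 e on partner B at the transition state.

Now the energies. What follows is electronic energy at M06-2X/def2-TZVP on geometries from B3LYP-D3(BJ)/def2-SVP in the gas phase, with each barrier counted from the separated molecules, wherever nothing else is named. How high is the saddle point? The calculation gives a 16.5 kcal/mol barrier above the separated molecules, in electronic energy at M06-2X/def2-TZVP//B3LYP-D3(BJ)/def2-SVP in the gas phase.

What does it cost to bend each partner into shape, and what comes back from their contact? The electronic distortion energy of partner B at B3LYP-D3(BJ)/def2-SVP in the gas phase, 7.1 kcal/mol, is smaller than that of partner A, 19.5 kcal/mol. The 19.5 kcal/mol of electronic energy to distort partner A, the 7.1 kcal/mol of electronic energy to distort partner B and the electronic interaction energy of -19.2 kcal/mol between them add up to the barrier of 7.4 kcal/mol in electronic energy above the separated molecules at B3LYP-D3(BJ)/def2-SVP in the gas phase.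

Where does the step end? We arrive at a reaction energy of -36.8 kcal/mol between the separate, relaxed molecules of the two sides, in electronic energy at M06-2X/def2-TZVP//B3LYP-D3(BJ)/def2-SVP in the gas phase. On the same geometries the more reliable ωB97M-V/def2-TZVP gives this step a barrier of 12.1 kcal/mol and a reaction energy of -42.3 kcal/mol.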